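How high is the barrier of this step? Begin with the drawing. `[Rh+2:1]<-1<-2<-3<-4(<-[cH]5[cH-]1[cH]4[cH]3[cH]52)([O:3]C(C(C)(C)C)=[O:4])<-[n:2]1c(nnc2ccncc21)-c1ccc2ccccc2[cH:6]1>>[Rh+2:1]<-1<-2<-3<-4<-5(<-[O:3]=C(C(C)(C)C)[OH:4])([c:6]6c7c(cccc7)ccc6-c6[n:2]5c5cnccc5nn6)<-[cH]5[cH]4[cH-]3[cH]2[cH]15` What happens here is a metalation of an aromatic carbon by rhodium, with the proton passed to a bound carboxylate. Where will your figures come from? The source of geometries and energies is OrbMol v2 (a neural network potential). What sits on the metal? At the start Rh1 bears cyclopentadienyl and pivalate. N2, in the nitrogen ring that carries the naphthalene, lends its electrons to Rh1 as well, and the pivalate holds on through O3 alone, leaving O4 free. What else touches Rh1? The drawing leaves it out, but at the start C6 is in contact with Rh1. As drawn, Rh1-C6 and H6-O4 form, and C6-H6 breaks. Opening the carboxylate chelate comes before this step and is not in the barrier. The system is a singly charged cation, treated without a counterion.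

A forecaster saw the structures, the kind of step and a remark on the starting form, and no number. It took O4 as the internal base, made a good one by the electron donation of the tert-butyl group, and reasoned that the contact at C6 had already paid much of the cost of organising the arene, which pointed to a modest barrier from a prepared minimum. The unsubstituted ring left the metal electrophilic and uncrowded, and that helped too. Against this it weighed C6 as the hindered naphthalene position beside the ring junction, where the peri hydrogen pressed on the metal fragment and twisted the forming metal ring away from the plane of the nitrogen ring, at some added cost. It judged the overall energy a near cancellation: a carbon-hydrogen bond and an anionic oxygen donor were traded for a strong metal-aryl bond, an acid oxygen-hydrogen bond and a weaker neutral carbonyl donor, while the charge attraction lost in the gas-phase cation was set against the gain of the chelate, and it settled on slightly downhill. For the saddle it pictured a late metal-carbon bond, stretched only a little beyond its final length, with the proton roughly midway in flight.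

Now the calculation. OrbMol v2 was fitted to ωB97M-V/def2-TZVPD, and a small network trained at that level on similar steps corrected the electronic energies. Zero-point energy is not part of the electronic energies, and a hydrogen moves in this step. Gas-phase electronic energy is meant, counted from the starting form. The calculation returns a saddle point 4.5 kcal/mol above the start. A single starting conformer stands behind the barrier. The forecast of 12.0 kcal/mol for the barrier was 7.5 kcal/mol too high. Where does the step end? The step ends 15.1 kcal/mol below its start. The guess of -1.0 kcal/mol for end minus start was 14.1 kcal/mol too high.

What does the saddle look like? In the first minimum Rh1-C6 is 2.44 Å, at the transition state 2.20 Å, in the second minimum 2.04 Å. On Rh1-C6 at the saddle point the forecaster offered 2.17 Å, which is 0.03 Å too short. Rh1-O3 measures 2.06 Å at the saddle point, against 2.02 Å in the first minimum and 2.13 Å in the second minimum. The angle N2-Rh1-C6 is 77° at the saddle and 79° in the second minimum. At the saddle point the angle O3-Rh1-C6 comes to 100°. And the proton in flight? C6-H6 is 1.09 Å in the first minimum and 1.27 Å at the saddle point. H6-O4 is 1.39 Å in the transition structure and 0.98 Å in the second minimum. At the transition state the angle C6-H6-O4 comes to 167°. For C6-H6 at the transition state the forecast stood at 1.35 Å, 0.08 Å too long.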